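Bonds to make and break in `C[C:4](C)([C:5]#[CH:7])[O:6][S@@:3](=O)c1cccc(Cl)c1>>C[C:4](C)=[C:5]=[CH:7][S:3](=O)(c1cccc(Cl)c1)=[O:6]`: C7-S3 forms and C4-O6 breaks. The step drawn here, read from left to right, is a [2,3] rearrangement of a propargyl sulfinate to an allenyl sulfone. Going through the reactant atom by atom: it has a terminal alkyne, with C7 carrying one hydrogen and triply bonded to C5. C5 is joined to C4, a carbon that bears two methyl groups and O6. O6 links C4 to S3, and S3 carries a second oxygen, doubly bonded, and a phenyl ring with a chlorine meta to the sulfur. S3 is drawn with a defined configuration in the reactant and with none in the product. The product is an allene, with the two methyl groups at one end, on C4, and the sulfonyl sulfur S3 at the other end, on C7. Note to self: S3 lands on the terminal alkyne carbon C7, and C5 ends with no substituent of its own, just its two double bonds. Between the two drawings, C5-C4 rises to a double bond, O6-S3 rises to a double bond, and C7-C5 drops from a triple to a double bond. S3 ends with two doubly bonded oxygens, O6 among them. At the saddle point the reacting atoms form a ring of five atoms: S3, O6, C4, C5 and C7. The structures are the gas-phase ones throughout, and a solvent model is laid on them in single-point calculations; barriers are told in electronic energy, at B3LYP-D3(BJ)/def2-SVP; barriers are heights above the reactant at its lowest located minimum. For this step the calculation gives a barrier of 29.8 kcal/mol in the gas phase and of 29.0 kcal/mol in a conductor-like polarizable continuum model of toluene; that makes a shift of -0.8 kcal/mol. Among the steps counted for the class, 85 in all, this change of medium moves the barrier by -1.0 kcal/mol in the median; -1.6 kcal/mol to -0.7 kcal/mol covers eight of ten steps; this step, itself not counted, lies within that span. Turning to a further step of this class, the estimate of the barrier in the conductor-like model of toluene is the value in the gas phase less 1.0 kcal/mol; that estimate has a margin of 0.6 kcal/mol (so far does the span reach from its median); the margin tells how well the one medium's barrier can stand in for the other's, nothing on the continuum model's accuracy; more than half of the median shift is margin here (0.6 kcal/mol of 1.0 kcal/mol): the direction carries to a further step, the size much less so. For the step at hand, 29.8 kcal/mol less 1.0 kcal/mol gives 28.8 kcal/mol; the calculation in the conductor-like model of toluene gives 29.0 kcal/mol, so that 0.2 kcal/mol lies between the two, inside the margin; without the 1.0 kcal/mol of the rule the gap is 0.8 kcal/mol.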